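How high is the barrier here? I turn to the drawing. `[CoH:5]<-1(<-[C-]#[O+])(<-[CH:2](C[C@H]2C(=O)C=C3C=CC([C@@H]([C@@]3(C)C2)C)=O)=[CH2:4]1)(<-[C-]#[O+])<-[P:3](C)(C)c1ccccc1>>[Co:5](<-[C-]#[O+])(<-[P:3](C)(C)c1ccccc1)([CH2:4][CH2:2]C[C@H]1C(=O)C=C2C=CC(=O)[C@@H]([C@]2(C1)C)C)<-[C-]#[O+]`

What happens here is a hydride shift from cobalt to the inner carbon of a bound alkene. I see cobalt, Co5, holding hydride H5 and a terminal alkene side-on through C2 and C4. C2 carries a methylene link to a fused dienone. The end form is an alkyl on Co5, bonded through C4. At the start Co5 carries dimethylphenylphosphine and two carbon monoxide ligands. At the start the alkene is already lined up with the bond from Co5 to H5. At the start P3 stands beside H5 on Co5, and at the end it still stands beside H5. This is one step of the cycle, from a complex taken as already formed. No other reactive group of the molecule was examined. The source of both geometries and energies is the neural network potential OrbMol v2; OrbMol v2 imitates ωB97M-V/def2-TZVPD, and a small network trained at that level on like steps corrected energies and geometries alike. One arrangement of the ligands was computed. The complex was treated as a singlet throughout.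

The forecaster saw the drawing, the kind of step, the method and a note on the starting form, and no number. The forecaster reasoned that moving the hydrogen onto C2 left C4 sigma-bonded to the metal and opened a site there. It judged that little reorganisation was needed and that hydrogen, whose spherical orbital can bond in several directions at once, shifted easily, which pointed to a low saddle point. It reasoned that the carbon monoxide ligands drew density from the metal and kept the hydride mobile, while the stronger donation and mild crowding of the phosphine added a little to the barrier. It judged the polycyclic dienone too remote to matter, apart from a slight electronic and steric cost at C2. It expected a modestly downhill step, as the metal was left unsaturated but an agostic contact from a hydrogen on C2 recovered part of that loss. It pictured the saddle point as fairly early but already agostic-like, with Co5-H5 stretched only slightly.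

Now I open the calculation. The scale is gas-phase electronic energy, from the starting form. I read a barrier of 1.7 kcal/mol. A single initial conformer lies behind the barrier. The forecast of 8.0 kcal/mol for the barrier turned out 6.3 kcal/mol too high. The step ends 7.0 kcal/mol below its start, which leaves an activation barrier of 8.7 kcal/mol for the way back. For the end minus the start the forecast was -5.0 kcal/mol, 2.0 kcal/mol too high. In one direction, forward or back, the barrier is near the error of the method. Zero-point energy is missing from the electronic energies, while a hydrogen moves in this step.

Next I turn to the lengths. C2-H5 forms, and Co5-H5 and Co5-C2 pass into an agostic contact. At the transition state C2-H5 is 1.65 Å, after the step 1.17 Å. For C2-H5 at the transition state the guess came to 1.68 Å, 0.03 Å too long. At the saddle point Co5-H5 reads 1.49 Å; it is 1.47 Å before the step and 1.71 Å after the step. For Co5-H5 in the transition state the forecast came to 1.54 Å, 0.05 Å too long. At the saddle point Co5-C2 comes to 2.14 Å; it is 2.25 Å before the step and 2.22 Å after the step. I follow the alkene carbons too. At the saddle point C2-C4 comes to 1.40 Å; it is 1.36 Å before the step and 1.50 Å after the step. At the saddle point Co5-C4 is 2.07 Å, after the step 1.95 Å. At the transition state the angle C4-Co5-H5 comes to 88°, and at the transition state the angle Co5-H5-C2 comes to 86°. At the end H5 and C2 are held by Co5 in an agostic contact that is not drawn. Which carbon ends on cobalt was set by the drawing and not found by the calculation.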